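In `C[N-:7][N+:3]#[C:9]C(F)(F)F.C[C:2](C)=[CH2:5]>>C[N:7]1[N:3]=[C:9](C(F)(F)F)[CH2:5][C:2]1(C)C`, two bonds have to be made, C9-C5 and N7-C2, and no pair of bonded atoms is parted as drawn. As drawn, from left to right, this step is a 1,3-dipolar cycloaddition of a nitrile imine to an alkene.

The nitrile imine is `C[N-:7][N+:3]#[C:9]C(F)(F)F`. Its reacting part is a chain of three heavy atoms, N7, N3 and C9. N7 carries a methyl group and the formal negative charge. N3 carries the formal positive charge; a single bond joins it to N7 and a triple bond joins it to C9. C9 bears a trifluoromethyl group. The alkene is `C[C:2](C)=[CH2:5]`. Its double bond joins C2 and C5. C2 carries two methyl groups, and C5 is a methylene end with two hydrogens.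

The labels pair the ends of the two molecules: C9 meets the methylene end C5, and N7 meets C2, the carbon with the two methyl groups. C9-N3 drops to a double bond. C5-C2 drops to a single bond. At the saddle point the reacting atoms form a ring of five atoms. The drawn structures fix the connections at the two ends of the step and give no extent of change for any bond at the saddle point.

The product is `C[N:7]1[N:3]=[C:9](C(F)(F)F)[CH2:5][C:2]1(C)C`. New in it is a five-membered ring of N7, N3, C9, C5 and C2, and neither nitrogen carries a formal charge. N7 now bears its methyl group, N3 and C2. C9 bears the trifluoromethyl group and C5, with a double bond to N3. C2 bears its two methyl groups, N7 and C5, and C5 stands as a ring methylene between C9 and C2.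

Both barriers count from the separated molecules, at B3LYP-D3(BJ)/def2-SVP, with geometries and harmonic frequencies of that level, as ideal gases at 298.15 K and 1 atm each; in this class two molecules meet at the saddle point. A Gibbs free energy of activation adds to the electronic barrier the changes in zero-point energy, thermal enthalpy and, times minus the temperature, entropy. In electronic energy 2.1 kcal/mol, in free energy 14.5 kcal/mol: this reaction's correction comes to +12.4 kcal/mol. Two molecules become one unit at the saddle point, so free motion turns into vibration: the entropy term alone comes to +12.1 kcal/mol. In the 176 reactions counted for this class the median correction is +13.2 kcal/mol, four in five from +12.5 kcal/mol to +14.3 kcal/mol; here it lies under that range. What to try on a further reaction of the class: add 13.2 kcal/mol, allow a margin of 1.1 kcal/mol; at least four cases in five stayed inside that. 2.1 kcal/mol plus 13.2 kcal/mol makes 15.3 kcal/mol; computed: 14.5 kcal/mol; the gap, 0.8 kcal/mol, lies inside the margin; the margin is the longer of that range's two sides from the median, so a reaction beyond the end nearer the median can still lie inside it.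

How often such an estimate holds was counted on some computed cases of the class; for further cases it may hold less often.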